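Question: how high is the barrier for splitting the lactam `O=C1CCCN1` into `C=CC` and `N=C=O`, and what does the saddle point look like?

The forecaster saw the drawn structures, the list of bonds that change, the method and the medium. It saw nothing of the calculation itself. With labels the step is written `O=[C:9]1[NH:7][CH2:2][CH2:8][CH2:5]1>>[CH3:2][CH:8]=[CH2:5].O=[C:9]=[NH:7]`. The reactant is a ring of five atoms in which N7 sits between the carbonyl carbon C9 and the methylene carbon C2, and C8 sits between C2 and C5. Two ring bonds are cut: C2-N7 breaks and C9-C5 breaks. The hydrogen H8 changes its carbon: C8-H8 breaks and C2-H8 forms. In the products C5-C8 rises to a double bond, and C9-N7 rises to a double bond as well.

The forecaster pictured a hydrogen that would have to bridge two neighbouring carbons while the ring opens on both sides. It reasoned that such a transition state could not have the comfortable shape of a six-centre shift. The forecaster thought that the nitrogen lone pair and the carbonyl group would help somewhat as the two ring bonds stretch. Even with that help it expected the barrier to lie in the range it thought typical of one-molecule fragmentations with a bridging hydrogen. The forecaster argued that the heavy-atom bonds should be largely cleaved before the new double bonds are established, so it expected a late transition state. For C9-C5 it therefore expected a strongly stretched bond at the saddle point. For C8-H8 it expected only a moderate stretch, since the forecaster assumed that the hydrogen would move after the heavy atoms had parted.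

The saddle point and the energies at B97-D3/def2-mSVP are those of the data set of Grambow, Pattanaik and Green: enthalpies in the gas phase, each side as the set optimised it, the molecules of a side together as one complex. The set checked that the motion of the imaginary mode fits the bonds that change and reports no path followed down from the saddle point. Bond orders (Wiberg, IAO basis) and IAO charges are ours, at B3LYP-D3(BJ)/def2-SVP on the set's geometries, as is any energy named at that level.

The geometry comes before the energies. In the reactant the calculation gives C8-H8 at 1.10 Å in the reactant, C9-C5 at 1.54 Å and C2-N7 at 1.46 Å. The saddle point shows 1.38 Å for C2-H8 and 1.39 Å for C8-H8 and 1.70 Å for C9-C5 and 2.33 Å for C2-N7 at the transition state. On the two bonds to the hydrogen: C2-H8 at the transition state, 1.38 Å, and C8-H8, 1.39 Å, are about the same. The bond orders put the four bonds on one scale. For the hydrogen the calculation gives a bond order of 0.43 for C2-H8 at the transition state and a bond order of 0.43 for C8-H8. On the two ring bonds: the bond order of C2-N7 at the transition state, 0.22, is smaller than that of C9-C5, 0.71. As shares of each bond's change: C2-N7 has made 78% of its change in bond order at the transition state, and C9-C5 has made 24% of its change in bond order. For the bonds to the hydrogen: C8-H8 has made 55% of its change in bond order, and C2-H8 has made 45% of its change in bond order. Set against the two ring bonds: at the transition state, C8-H8 is less advanced than C2-N7, and at the transition state, C9-C5 is less advanced than C8-H8. The forecaster's guess that the hydrogen would move after the heavy atoms had parted does not hold for C9-C5. Over the whole set: on average the four forming and breaking bonds stand at 51% of their change in bond order at the transition state. The calculation also gives a synchronicity of 0.79 at the transition state.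

The two bonds that become double in the products can be read in the same picture. The calculation gives a bond order of 1.55 for C9-N7 at the transition state and a bond order of 1.17 for C5-C8. The charge on the nitrogen belongs beside the cut at C2-N7: the calculation gives a charge of -0.34 e on N7 in the reactant and a charge of -0.60 e on N7 at the transition state. For the carbon that gives up the hydrogen it gives a charge of -0.24 e on C8 in the reactant and a charge of -0.04 e on C8 at the transition state.

Now the energies. The calculation gives a barrier above the reactant that comes to 88.6 kcal/mol. Between the two sides it gives a reaction energy of 20.4 kcal/mol. For the back reaction it gives a reverse barrier of 68.2 kcal/mol above the products' complex.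

The verdicts, item by item. On the height of the barrier: the blind forecast of 80.0 kcal/mol for the barrier was 8.6 kcal/mol too low. On the place of the saddle point: the blind forecast that the transition state would be late does not hold: the saddle point is central. On the carbon-carbon ring bond: the blind forecast of 2.15 Å for C9-C5 at the transition state was 0.45 Å too long. On the bond from which the hydrogen leaves: the forecast of 1.35 Å for C8-H8 was 0.04 Å too short, which counts as a hit.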